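`Cl[C:8]1=[CH:4][CH2:1]O[CH2:7]1`

The ring oxygen sits right between the two reacting carbons, C1 and C7, and the chlorine sits on C8, the ring neighbour of C7, in `Cl[C:8]1=[CH:4][CH2:1]O[CH2:7]1>>Cl[c:8]1[cH:4][cH:1]o[cH:7]1.[H][H]`. The step drawn here, read from left to right, is a loss of dihydrogen from a five-membered ring (a 1,4-elimination across the ring). The reactant `Cl[C:8]1=[CH:4][CH2:1]O[CH2:7]1` is a chlorinated dihydrofuran: a five-membered ring of four carbons and one oxygen, with one carbon-carbon double bond. That double bond is C4-C8 as drawn. C8 carries the chlorine and C4 carries one hydrogen. C1 and C7 are the two methylene carbons of the ring, each bonded to the ring oxygen on one side and to an alkene carbon on the other: C1 to C4, C7 to C8. C1 holds H1 and one other hydrogen; C7 holds H7 and one other hydrogen. The two methylene ends differ in their carbon neighbour: C7 has the chlorine-bearing carbon, C1 the carbon that bears hydrogen. Two bonds break, C1-H1 and C7-H7. One bond forms, H1-H7, and that pair leaves as dihydrogen, `[H][H]`. Inside the ring, C4-C8 drops to a single bond. The ring itself stays intact, with both carbon-oxygen bonds and the carbon-chlorine bond in place. The product `Cl[c:8]1[cH:4][cH:1]o[cH:7]1` is a chlorofuran: its new double bonds are C1-C4 and C8-C7, one on each side of the oxygen, and C1 and C7 now each bear one hydrogen. The geometries come from B3LYP-D3(BJ)/def2-SVP; the barriers, electronic energies in the gas phase, count from the reactant at its lowest located minimum. The barrier of this step: 53.9 kcal/mol at B3LYP/def2-SVP; 52.6 kcal/mol at B3LYP-D3(BJ)/def2-SVP; the move, -1.3 kcal/mol. For that change the class's median is -1.5 kcal/mol over 149 steps computed alike; eight of ten lie between -2.1 kcal/mol and -0.9 kcal/mol; this step lies inside that span. In eight of ten or more of these steps the class's median, added to the barrier at B3LYP/def2-SVP, gave the barrier at B3LYP-D3(BJ)/def2-SVP to within 0.6 kcal/mol: on a next step of the class computed alike allow for that much. For this step too the sum came within the allowance: 52.4 kcal/mol, 0.2 kcal/mol from its barrier at B3LYP-D3(BJ)/def2-SVP.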